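What happens in the step `CC(C)(C)/[CH:3]=[CH:5]/[CH2:1][O:8][CH:4]=[CH2:6]>>CC(C)(C)[C@H:3]([CH2:6][CH:4]=[O:8])[CH:5]=[CH2:1]`, and how high is its barrier?

C6-C3 has to form and O8-C1 has to break. The step drawn here, read from left to right, is a Claisen-type [3,3]-sigmatropic rearrangement of an allyl vinyl or allyl aryl ether, sulfide or amine.

The reactant `[CH2:6]=[CH:4][O:8][CH2:1]/[CH:5]=[CH:3]/C(C)(C)C` is an ether whose oxygen, O8, links two carbon arms. One arm is the vinyl group: C4 is bonded to the oxygen and bears one hydrogen, and C6 is a methylene end, joined to C4 by a double bond. The other arm is the allyl part: the methylene carbon C1 is bonded to the oxygen, then come C5 and C3, with the double bond between C5 and C3 drawn trans. C5 bears one hydrogen. C3 bears one hydrogen and a tert-butyl group, the one substituent other than hydrogen on the reacting atoms. Read along the chain, the reacting atoms run C3, C5, C1, O8, C4, C6, so the new bond joins the two ends of that chain. In the calculation the reacting atoms form a ring of six atoms at the saddle point, in a boat shape.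

The product `[CH2:1]=[CH:5][C@@H:3]([CH2:6][CH:4]=[O:8])C(C)(C)C` is an aldehyde. C4-O8 rises to a double bond, which makes C4 the aldehyde carbon, and C1-C5 rises to a double bond, which gives a new vinyl group with C1 as its methylene end. C6-C4 drops to a single bond, and C5-C3 drops to a single bond. C3 is now a stereocentre, drawn with one configuration, and bears the tert-butyl group, one hydrogen, the new vinyl group and the methylene carbon C6, which links it to the aldehyde.

On geometries from B3LYP-D3(BJ)/def2-SVP throughout: electronic energies in the gas phase, with barriers from the reactant at its lowest located minimum. From M06-2X/def2-TZVP to ωB97M-V/def2-TZVP this step's barrier goes from 39.2 kcal/mol to 37.5 kcal/mol: by -1.7 kcal/mol. For that change the class's median is -1.1 kcal/mol over 2,091 steps computed alike; eight of ten lie between -1.6 kcal/mol and -0.2 kcal/mol; this step lies under the lower end of that span. In eight of ten or more of these steps the class's median, added to the barrier at M06-2X/def2-TZVP, gave the barrier at ωB97M-V/def2-TZVP to within 0.9 kcal/mol: on a next step of the class computed alike allow for that much. For this step the sum is 38.1 kcal/mol and the barrier at ωB97M-V/def2-TZVP 37.5 kcal/mol: 0.6 kcal/mol apart, within the allowance.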